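`CC(=O)[N-:9]/[N+:2](C)=[N:3]/C.CO/[CH:1]=[CH:5]/C>>CO[C@H:1]1[N:3](C)[N:2](C)[N:9](C(C)=O)[C@@H:5]1C`

`CC(=O)[N-:9]/[N+:2](C)=[N:3]/C.C/[CH:5]=[CH:1]/OC(F)(F)F>>CC(=O)[N:9]1[N:2](C)[N:3](C)[C@@H:1](OC(F)(F)F)[C@@H:5]1C`

The two reactions shown share their class: either one, taken from left to right as drawn, is a 1,3-dipolar cycloaddition of an azimine to an alkene.

One change separates the two drawings: the methoxy member has a methoxy group on C1, and the trifluoromethoxy member has a trifluoromethoxy group there, with three fluorines in place of the three hydrogens on the group's carbon. The rest of these notes covers both members unless I say otherwise. Left-hand side: two molecules. One is the azimine `C/[N:3]=[N+:2](\C)[N-:9]C(C)=O`, a chain of three nitrogens, N9, N2 and N3, with an acetyl group on N9 and a methyl on each of N2 and N3. N9 carries the formal negative charge and N2 the formal positive one, and N2 and N3 share a double bond. The other is the alkene, `C/[CH:5]=[CH:1]/OC` in the methoxy member and `C/[CH:5]=[CH:1]/OC(F)(F)F` in the trifluoromethoxy member, with a double bond C1-C5 and a methyl on C5. Right-hand side: one molecule, a five-membered ring of three nitrogens and two carbons, with no formal charges. Two bonds form, N3-C1 and N9-C5. N3-N2 drops to a single bond, and C1-C5 drops to a single bond. The changed group sits on C1 on both sides, so it is on an atom whose bonds change: an alkene carbon on the left-hand side, a ring carbon bonded to N3 on the right-hand side. Its oxygen is bonded directly to C1, and the fluorines are further off, on the carbon beyond that oxygen.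

The same structures, optimised at B3LYP-D3(BJ)/def2-SVP, are used for both kinds of energy, and the harmonic frequencies come from that level; both reaction energies are defined alike: the difference between the separate, relaxed molecules of the two sides, with the left-hand side subtracted; the reaction energies compared come from the single level B3LYP-D3(BJ)/def2-SVP, for the gas phase; lower means further towards the negative; at 1.0 kcal/mol or less apart, two reaction energies are too close to call; free energy is meant at 298.15 K, with each molecule as an ideal gas at 1 atm; both reactions join two molecules into one; the entropy lost with the free motion of two molecules enters only the free energy, with a plus sign. In electronic energy, -44.8 kcal/mol is computed as the reaction energy of the methoxy member, -46.3 kcal/mol as that of the trifluoromethoxy member; the difference comes to 1.5 kcal/mol, and the lower value belongs to the trifluoromethoxy member. The reaction energies in free energy are -25.9 kcal/mol (the methoxy member) and -26.6 kcal/mol (the trifluoromethoxy member); the two differ by 0.7 kcal/mol: too close to call. The difference, the trifluoromethoxy member's reaction energy less the methoxy member's, is what a formal exchange would cost or give: the trifluoromethoxy member's reaction forwards together with the methoxy member's backwards. The step from electronic energy to free energy changes the reaction energy of the methoxy member by +18.9 kcal/mol and that of the trifluoromethoxy member by +19.7 kcal/mol: the difference goes from -1.5 kcal/mol to -0.7 kcal/mol, a change of 0.8 kcal/mol. For 289 pairs from 214 reactions of the class, 0.6 kcal/mol is the median size of a difference's change, 19.2 kcal/mol that of a reaction energy's shift; in eight pairs out of ten the change is 1.0 kcal/mol or less; of 224 pairs with a lower member in electronic energy, that member is still the lower in free energy in 208, the other one in none, and the call is too close in 16; this pair was itself counted. If a further pair from the class is to be judged, the difference in electronic energy is kept as the estimate in free energy, with 1.0 kcal/mol either way covering eight cases out of ten; the lower member stays the lower in 208 of 224 pairs that can be ranked; single reaction energies are shifted at least twice as much, 19.2 kcal/mol against 0.6 kcal/mol in the median; the counts compare one setting with the other and give no verdict on the harmonic treatment. Carried over unchanged, this pair's difference would be off by 0.8 kcal/mol, within the 1.0 kcal/mol allowed; the trifluoromethoxy member lies lower in electronic energy, while in free energy no lower member can be named.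

How often such an estimate holds was counted on some computed cases of the class; for further cases it may hold less often.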